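In `O=[C:7]=[CH2:5]` the carbon C7 carries the oxygen by a double bond and is joined by a second double bond to the methylene carbon C5. In `CCO[CH:1]=[CH2:8]` the carbon C1 bears the ethoxy group, and its neighbour C8 is a plain methylene end. Each partner thus brings one carbon-carbon double bond, one with an oxygen at its end and one with an oxygen substituent on it.

What has to change to reach `CCO[C@@H:1]1[CH2:5][C:7](=O)[CH2:8]1`? The product is a four-membered ring with a carbonyl group at C7 and the ethoxy group at C1, opposite each other. C5-C1 forms and C7-C8 forms. C5-C7 drops to a single bond, and C8-C1 drops to a single bond. The carbon-oxygen double bond at C7 stays as drawn, and so does the ethoxy group.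

How high is the saddle point of this step, and where does the product lie? An answer needs a convention, which is this: energies are given in electronic energy at B3LYP-D3(BJ)/def2-SVP in the gas phase, unless something else is named, and a barrier is counted from the separated molecules. On its own optimised structures the step has a barrier of 16.9 kcal/mol in electronic energy above the separated molecules at B3LYP-D3(BJ)/def2-SVP in the gas phase. For the ring product, the same calculation yields a -22.8 kcal/mol reaction energy in electronic energy between the separate, relaxed molecules of the two sides at B3LYP-D3(BJ)/def2-SVP in the gas phase.

What does the number become when the structures are kept and only the energy is evaluated anew? Take the level that shares the name of its functional with the geometry's own. There the step shows a barrier of 19.9 kcal/mol in electronic energy above the separated molecules at B3LYP/6-31G(d)//B3LYP-D3(BJ)/def2-SVP in the gas phase. As for the difference, set against B3LYP-D3(BJ)/def2-SVP, B3LYP/6-31G(d)//B3LYP-D3(BJ)/def2-SVP raises the barrier, counted from the separated molecules, by 3.0 kcal/mol, both in electronic energy in the gas phase. The product comes with a -21.0 kcal/mol reaction energy in electronic energy between the separate, relaxed molecules of the two sides at B3LYP/6-31G(d)//B3LYP-D3(BJ)/def2-SVP in the gas phase.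

What of the two levels built on a second functional? The single point in the basis set of the geometry has a barrier of 14.0 kcal/mol in electronic energy above the separated molecules at PBE0-D3(BJ)/def2-SVP//B3LYP-D3(BJ)/def2-SVP in the gas phase. In the comparison, set against B3LYP-D3(BJ)/def2-SVP, PBE0-D3(BJ)/def2-SVP//B3LYP-D3(BJ)/def2-SVP lowers the barrier, counted from the separated molecules, by 2.8 kcal/mol, both in electronic energy in the gas phase. With the other basis set, set against B3LYP-D3(BJ)/def2-SVP, PBE0-D3(BJ)/def2-TZVP//B3LYP-D3(BJ)/def2-SVP lowers the barrier, counted from the separated molecules, by 1.3 kcal/mol, both in electronic energy in the gas phase. The two reaction energies here are a -31.2 kcal/mol reaction energy in electronic energy between the separate, relaxed molecules of the two sides at PBE0-D3(BJ)/def2-SVP//B3LYP-D3(BJ)/def2-SVP in the gas phase and a -26.6 kcal/mol reaction energy in electronic energy between the separate, relaxed molecules of the two sides at PBE0-D3(BJ)/def2-TZVP//B3LYP-D3(BJ)/def2-SVP in the gas phase.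

What of the two levels built on the third functional? One of them assigns the step a barrier of 21.5 kcal/mol in electronic energy above the separated molecules at M06-2X/6-311+G(d,p)//B3LYP-D3(BJ)/def2-SVP in the gas phase. Here set against B3LYP-D3(BJ)/def2-SVP, M06-2X/6-311+G(d,p)//B3LYP-D3(BJ)/def2-SVP raises the barrier, counted from the separated molecules, by 4.6 kcal/mol, both in electronic energy in the gas phase. Its companion finds a barrier of 22.9 kcal/mol in electronic energy above the separated molecules at M06-2X/def2-TZVP//B3LYP-D3(BJ)/def2-SVP in the gas phase. For this last level, set against B3LYP-D3(BJ)/def2-SVP, M06-2X/def2-TZVP//B3LYP-D3(BJ)/def2-SVP raises the barrier, counted from the separated molecules, by 6.0 kcal/mol, both in electronic energy in the gas phase.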